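`C/[CH:3]=[CH:9]/[CH2:4][O:8]/[CH:6]=[CH:2]/c1ccc(Br)cc1`

Six atoms, C3, C9, C4, O8, C6 and C2, make up the ring of the reacting atoms at the saddle point, in a chair shape, in this step: `C/[CH:3]=[CH:9]/[CH2:4][O:8]/[CH:6]=[CH:2]/c1ccc(Br)cc1>>C[C@@H:3]([CH:9]=[CH2:4])[C@@H:2](c1ccc(Br)cc1)[CH:6]=[O:8]`. The step drawn here, read from left to right, is a Claisen-type [3,3]-sigmatropic rearrangement of an allyl vinyl or allyl aryl ether, sulfide or amine.

Which bonds does the drawing change? Read along the chain of the reactant: the methyl group stands on C3, C3 is double-bonded to C9, C9 is joined to C4, C4 to O8, O8 to C6, and C6 is double-bonded to C2, which carries the bromophenyl ring. In the product C2 and C3 are joined and O8 has parted from C4. So C2-C3 forms and O8-C4 breaks. C6-O8 rises to a double bond, and C4-C9 rises to a double bond. C2-C6 drops to a single bond, and C9-C3 drops to a single bond.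

Where do the structures come from? The saddle point and the minima on both sides were optimised at B3LYP-D3(BJ)/def2-SVP, and every other level here is a single point on those geometries. That leaves three open questions. How high is the barrier at each level? What does each level give for the whole step? How far does each barrier stand from the one at the geometry's own level?

The setting, unless another is named: electronic energy, B3LYP-D3(BJ)/def2-SVP, the gas phase, with a barrier measured from the reactant at its lowest located minimum. For this step the calculation finds a 24.6 kcal/mol barrier at B3LYP-D3(BJ)/def2-SVP in the gas phase, in electronic energy, above the reactant at its lowest located minimum.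

What do the other levels give for the same climb? The first single point yields a 28.4 kcal/mol barrier at B3LYP/6-31G(d)//B3LYP-D3(BJ)/def2-SVP in the gas phase, in electronic energy, above the reactant at its lowest located minimum. On that basis set, another functional brings a 31.9 kcal/mol barrier at M06-2X/6-31G(d)//B3LYP-D3(BJ)/def2-SVP in the gas phase, in electronic energy, above the reactant at its lowest located minimum. Then comes a 28.2 kcal/mol barrier at PBE0-D3(BJ)/def2-SVP//B3LYP-D3(BJ)/def2-SVP in the gas phase, in electronic energy, above the reactant at its lowest located minimum. With a change of basis set, the next single point yields a 26.5 kcal/mol barrier at PBE0-D3(BJ)/def2-TZVP//B3LYP-D3(BJ)/def2-SVP in the gas phase, in electronic energy, above the reactant at its lowest located minimum. The remaining level gives a 30.2 kcal/mol barrier at ωB97M-V/def2-TZVP//B3LYP-D3(BJ)/def2-SVP in the gas phase, in electronic energy, above the reactant at its lowest located minimum.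

Now the whole step, from reactant to product. The geometry's own level comes to a reaction energy of -10.5 kcal/mol at B3LYP-D3(BJ)/def2-SVP in the gas phase, in electronic energy, between the reactant and the product, each at its lowest located minimum. The first single point brings a reaction energy of -6.1 kcal/mol at B3LYP/6-31G(d)//B3LYP-D3(BJ)/def2-SVP in the gas phase, in electronic energy, between the reactant and the product, each at its lowest located minimum. Next stands a reaction energy of -11.2 kcal/mol at M06-2X/6-31G(d)//B3LYP-D3(BJ)/def2-SVP in the gas phase, in electronic energy, between the reactant and the product, each at its lowest located minimum. After it comes a reaction energy of -11.2 kcal/mol at PBE0-D3(BJ)/def2-SVP//B3LYP-D3(BJ)/def2-SVP in the gas phase, in electronic energy, between the reactant and the product, each at its lowest located minimum. The change of basis set brings a reaction energy of -10.9 kcal/mol at PBE0-D3(BJ)/def2-TZVP//B3LYP-D3(BJ)/def2-SVP in the gas phase, in electronic energy, between the reactant and the product, each at its lowest located minimum. The remaining level gives a reaction energy of -13.8 kcal/mol at ωB97M-V/def2-TZVP//B3LYP-D3(BJ)/def2-SVP in the gas phase, in electronic energy, between the reactant and the product, each at its lowest located minimum.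

How far does each barrier stand from the one at the geometry's own level? Taking the levels in the same order, from B3LYP-D3(BJ)/def2-SVP to B3LYP/6-31G(d)//B3LYP-D3(BJ)/def2-SVP the barrier, counted from the reactant at its lowest located minimum, rises by 3.8 kcal/mol; both barriers are in electronic energy in the gas phase. For the next one, from B3LYP-D3(BJ)/def2-SVP to M06-2X/6-31G(d)//B3LYP-D3(BJ)/def2-SVP the barrier, counted from the reactant at its lowest located minimum, rises by 7.3 kcal/mol; both barriers are in electronic energy in the gas phase. Moving on to another functional, from B3LYP-D3(BJ)/def2-SVP to PBE0-D3(BJ)/def2-SVP//B3LYP-D3(BJ)/def2-SVP the barrier, counted from the reactant at its lowest located minimum, rises by 3.6 kcal/mol; both barriers are in electronic energy in the gas phase. With the change of basis set, from B3LYP-D3(BJ)/def2-SVP to PBE0-D3(BJ)/def2-TZVP//B3LYP-D3(BJ)/def2-SVP the barrier, counted from the reactant at its lowest located minimum, rises by 1.9 kcal/mol; both barriers are in electronic energy in the gas phase. Finally, from B3LYP-D3(BJ)/def2-SVP to ωB97M-V/def2-TZVP//B3LYP-D3(BJ)/def2-SVP the barrier, counted from the reactant at its lowest located minimum, rises by 5.6 kcal/mol; both barriers are in electronic energy in the gas phase.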